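`CC(C)C[C:8]1=[CH:2][CH2:6][C:4](C)=[CH:7][CH2:9]1`

The bonds to be made and broken, H9-H6, H9-C9 and C6-H6, stand between the named atoms of `CC(C)C[C:8]1=[CH:2][CH2:6][C:4](C)=[CH:7][CH2:9]1>>CC(C)C[c:8]1[cH:9][cH:7][c:4](C)[cH:6][cH:2]1.[H][H]`. As drawn, from left to right, this step is a loss of dihydrogen from a cyclohexa-1,4-diene to an arene. H9-H6 is the one bond that forms; H9-C9 and C6-H6 are the two that break. The reactant is a six-membered carbon ring with the atom sequence C8, C2, C6, C4, C7, C9. Its two ring double bonds are C2-C8 and C7-C4, and its two methylene carbons, C6 and C9, stand opposite each other in the ring. C6 bears H6 and a second hydrogen; C9 bears H9 and a second hydrogen. Of the doubly bonded carbons, C8 carries an isobutyl group, C4 carries a methyl group, and C2 and C7 each carry one hydrogen. H6 and H9 start on two ring carbons that share no bond and end joined to each other. In the same step, C9-C7, C9-C8, C4-C6 and C6-C2 gain double-bond character, while C7-C4 and C2-C8, drawn double in the diene, become bonds of the new benzene ring. In that ring, C6 and C9 each bear one hydrogen. The two barriers are taken from the reactant at its lowest located minimum; one level serves throughout, B3LYP-D3(BJ)/def2-SVP, for geometries and harmonic frequencies too; free energies are for an ideal gas at 1 atm, 298.15 K; in this class one molecule passes through the saddle point. To the electronic barrier are added the changes in zero-point energy and thermal enthalpy and the entropy term, which is minus the temperature times the change in entropy. This step has an electronic barrier of 46.4 kcal/mol; in free energy it stands at 42.3 kcal/mol: a correction of -4.1 kcal/mol. -4.0 kcal/mol is the median correction over 107 of the class's steps, and -4.4 kcal/mol to -3.6 kcal/mol holds four in five of them; the step told here lies inside that range. With only the electronic barrier of a further step in hand: take off 4.0 kcal/mol, keep 0.4 kcal/mol as margin; at least four of five counted steps lay inside. Checked on this step itself: 42.4 kcal/mol from the rule, 42.3 kcal/mol from the calculation, a distance of 0.1 kcal/mol, inside the margin.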